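`O=[N+]([O-])c1cccc([C:5]#[N+:8][O-:2])c1.COC(=O)[C:3]#[C:6]C(F)(F)F`

Three of the reacting carbons carry groups as drawn: an aryl ring on C5, a methyl ester on C3 and a trifluoromethyl group on C6, in `O=[N+]([O-])c1cccc([C:5]#[N+:8][O-:2])c1.COC(=O)[C:3]#[C:6]C(F)(F)F>>COC(=O)[c:3]1[c:5](-c2cccc([N+](=O)[O-])c2)[n:8][o:2][c:6]1C(F)(F)F`. As drawn, from left to right, this step is a 1,3-dipolar cycloaddition of a nitrile oxide to an alkyne.

What is the left-hand molecule, `O=[N+]([O-])c1cccc([C:5]#[N+:8][O-:2])c1`? It is a benzene ring with two substituents in a meta relation. One is a nitro group, drawn the same on both sides of the arrow. The other is a chain of three atoms: C5 is bonded to the benzene ring and joined by a triple bond to N8, which bears a formal positive charge. N8 is joined by a single bond to O2, which bears a formal negative charge.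

What is the right-hand molecule, `COC(=O)[C:3]#[C:6]C(F)(F)F`? It is a neutral alkyne whose two triple-bonded carbons, C3 and C6, carry no hydrogen. C3 is bonded to the carbonyl carbon of the methyl ester group, and C6 is bonded to the carbon of the trifluoromethyl group.

Which atoms of the two molecules join? Two bonds form. C5-C3 links the carbon end of the three-atom chain to the ester-bearing carbon of the alkyne. O2-C6 links the oxygen end of the chain to the carbon that bears the trifluoromethyl group. No drawn bond breaks.

What is new in the product, `COC(=O)[c:3]1[c:5](-c2cccc([N+](=O)[O-])c2)[n:8][o:2][c:6]1C(F)(F)F`? It holds a five-membered ring of C3, C5, N8, O2 and C6, and the formal charges on N8 and O2 are gone. C5-N8 and C3-C6, triple as drawn in the reactants, are now bonds of this ring, and N8-O2 is a ring bond drawn single. C3 bears the ester group, C5 the nitro-substituted benzene ring and C6 the trifluoromethyl group, while N8 and O2 bear no substituent.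

Both barriers count from the separated molecules, at B3LYP-D3(BJ)/def2-SVP in the gas phase, with geometries and harmonic frequencies of that level; in this class two molecules meet at the saddle point. Added here is the change in zero-point energy, the energy that a molecule's vibrations keep even at absolute zero. The barrier goes from 3.8 kcal/mol in electronic energy to 4.3 kcal/mol with zero-point energy: by +0.5 kcal/mol. Four in five of 118 counted reactions of the class show a correction from +0.3 kcal/mol to +1.0 kcal/mol, median +0.6 kcal/mol. For a further reaction of the class: its electronic barrier plus 0.6 kcal/mol, margin 0.4 kcal/mol: enough in at least four of five counted reactions. This reaction's own sum, 4.4 kcal/mol, misses the computed 4.3 kcal/mol by 0.1 kcal/mol: inside the margin.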